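`Br[CH2:2][C:1]([CH:5]=[N+:9]=[N-:7])=[O:4]`

You have to make C2-C5 and break C2-C1 and C5-N9 in this reaction: `Br[CH2:2][C:1]([CH:5]=[N+:9]=[N-:7])=[O:4]>>[N:7]#[N:9].Br[CH2:2][CH:5]=[C:1]=[O:4]`. As drawn, from left to right, this step is a Wolff rearrangement. What do you have in the reactant? C1 is a ketone carbon, double-bonded to O4 and joined to two carbons: C2, a methylene that carries the bromine, and C5, which bears one hydrogen and the diazo group, with N9 formally positive and N7 formally negative. Where does the nitrogen go? Breaking C5-N9 releases N9 and N7 as dinitrogen, a molecule with a triple bond between those two atoms. And the other product? You now have a ketene: C2 stands on C5, C1-C5 rises to a double bond, and C1 bears O4 and C5 alone. Geometries from B3LYP-D3(BJ)/def2-SVP; on them electronic energies in the gas phase, barriers from the reactant at its lowest located minimum. The barrier of this step: 40.5 kcal/mol at M06-2X/def2-TZVP; 36.3 kcal/mol at ωB97M-V/def2-TZVP; the move, -4.2 kcal/mol. In its class 110 steps are computed alike, median move -4.0 kcal/mol; eight of ten moves range from -4.3 kcal/mol to -3.7 kcal/mol: this step lies inside that span. On a next step computed alike the M06-2X/def2-TZVP barrier and the class's median together estimate the barrier that ωB97M-V/def2-TZVP would give, allowance 0.3 kcal/mol: no fewer than eight of ten counted steps lay within the allowance. By themselves this step's two barriers differ by 4.2 kcal/mol; after the median is added the sum, 36.5 kcal/mol, stands 0.2 kcal/mol away, within the allowance. The 110 steps counted include this step.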